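Student: When someone quotes "the barrier" of this cycloaddition, which number do they mean?

Tutor: Let us begin with the structures as drawn. The diene `CS(=O)(=O)[C:8]([CH:1]=[CH2:4])=[CH2:2]` carries a methylsulfonyl group on the inner carbon C8, while its ends C4 and C2 are plain methylene carbons. The alkene `O=C[C:5](Br)=[CH2:6]` bears both a bromine and an aldehyde group on C5, and C6 is a methylene end. C4-C6 forms and C2-C5 forms, so a six-membered ring closes. In the same step C1-C4, C2-C8 and C5-C6 drop to single bonds, C1-C8 rises to a double bond, and the sulfonyl group stays on an alkene carbon of `CS(=O)(=O)C1=CCC[C@@](Br)(C=O)C1`.

The forecaster reasoned that the sulfonyl group would pull electron density out of the diene and weaken the pairing of the two partners. It also expected the bromine on C5 to hamper the closing of the neighbouring bond. Both effects should push the barrier above that of an ordinary activated cycloaddition. For the reaction energy the forecaster expected a strongly negative value, trimmed somewhat by the quaternary carbon and by conjugation that would be given up.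

Now we need a convention: energies are given in electronic energy at ωB97M-V/def2-TZVP//B3LYP-D3(BJ)/def2-SVP in the gas phase, unless something else is named, and a barrier is counted from the separated molecules. Under it the saddle point, an endo ring of six reacting atoms, has a barrier in electronic energy above the separated molecules at ωB97M-V/def2-TZVP//B3LYP-D3(BJ)/def2-SVP in the gas phase that comes to 13.2 kcal/mol. On that height, the blind forecast of 22.0 kcal/mol for the barrier in electronic energy above the separated molecules at ωB97M-V/def2-TZVP//B3LYP-D3(BJ)/def2-SVP in the gas phase came out 8.8 kcal/mol too high. The product side gives a reaction energy in electronic energy between the separate, relaxed molecules of the two sides at ωB97M-V/def2-TZVP//B3LYP-D3(BJ)/def2-SVP in the gas phase that comes to -53.3 kcal/mol. The blind forecast of -35.0 kcal/mol for the reaction energy in electronic energy between the separate, relaxed molecules of the two sides at ωB97M-V/def2-TZVP//B3LYP-D3(BJ)/def2-SVP in the gas phase came out 18.3 kcal/mol too high.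

The starting point of the count is the next thing to vary. The two partners can meet in a complex, and from there the calculation finds a barrier in electronic energy above the complex of the two partners at ωB97M-V/def2-TZVP//B3LYP-D3(BJ)/def2-SVP in the gas phase that comes to 17.5 kcal/mol. At the level of the geometries themselves, counted from the complex of the two partners the barrier in electronic energy at B3LYP-D3(BJ)/def2-SVP in the gas phase is 6.8 kcal/mol higher than counted from the separated molecules. The depth of the complex is no sharp number here: in a double-zeta basis close partners borrow each other's basis functions, and that lowers both the complex and the transition state by a few kcal/mol against the separated molecules.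

Then comes the level of theory on the same geometries: keeping the structures of the saddle point and of the minima on both sides as B3LYP-D3(BJ)/def2-SVP gave them, the barrier in electronic energy above the separated molecules in the gas phase is 4.8 kcal/mol at B3LYP-D3(BJ)/def2-SVP, 9.3 kcal/mol at M06-2X/6-31G(d), 12.7 kcal/mol at M06-2X/def2-TZVP, 3.2 kcal/mol at PBE0-D3(BJ)/def2-SVP and 13.2 kcal/mol at ωB97M-V/def2-TZVP. Taking the shifts one at a time, set against B3LYP-D3(BJ)/def2-SVP, PBE0-D3(BJ)/def2-SVP//B3LYP-D3(BJ)/def2-SVP lowers the barrier, counted from the separated molecules, by 1.6 kcal/mol, both in electronic energy in the gas phase. With another functional, set against B3LYP-D3(BJ)/def2-SVP, M06-2X/6-31G(d)//B3LYP-D3(BJ)/def2-SVP raises the barrier, counted from the separated molecules, by 4.5 kcal/mol, both in electronic energy in the gas phase. Finally, set against B3LYP-D3(BJ)/def2-SVP, M06-2X/def2-TZVP//B3LYP-D3(BJ)/def2-SVP raises the barrier, counted from the separated molecules, by 7.9 kcal/mol, both in electronic energy in the gas phase.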